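I start with the drawing. The step is `COC[C@H:5]1[CH:6]=[N:4][CH2:2]1>>COC/[CH:5]=[CH:6]/[N:4]=[CH2:2]`. The left side holds a ring of four atoms: three carbons and one nitrogen. Going round it, I meet C5, C6, N4 and C2. C5 is a stereocentre. It carries one hydrogen and the side chain, a methylene joined to a methoxy group. The ether oxygen stands one carbon away from C5. C6 carries one hydrogen and is joined to N4 by the double bond of the ring. N4 carries no hydrogen. C2 is a methylene, joined to N4 and to C5.

Now the right side. It is an open chain, with no ring left. The side chain is still there on C5. The atoms C5, C6, N4 and C2 stand in a row, and the double bond between C5 and C6 is drawn trans. C5 is no longer a stereocentre.

The step drawn here, read from left to right, is a four-electron ring opening of a 1-azetine.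

I list the changes. C5-C2 breaks, and that is the one bond lost. C5-C6 rises to a double bond. N4-C2 rises to a double bond. C6-N4 drops to a single bond. That makes four bonds in play.

The drawing gives me the two ends and nothing of the path between them. I need the place of the saddle point, its height, and the way the bonds move. I fix two conventions now. What follows is electronic energy at B3LYP-D3(BJ)/def2-SVP in the gas phase wherever nothing else is named, with each barrier counted from the minimum at the reactant end of the path. The bond orders are of Wiberg's kind, in the IAO basis.

The bond I watch is C5-C2, the one that breaks. At 26% of the stretch of the path in which the bonds change the electronic energy at B3LYP-D3(BJ)/def2-SVP in the gas phase is 28.1 kcal/mol above the minimum at the reactant end of the path, with C5-C2 at 1.96 Å (bond order 0.79).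

Where does the transition state lie? The transition state lies at 42% of the stretch of the path in which the bonds change.

How high is it? The calculation gives a barrier of 31.8 kcal/mol in electronic energy above the minimum at the reactant end of the path at B3LYP-D3(BJ)/def2-SVP in the gas phase. Beside it stands a barrier of 34.4 kcal/mol in electronic energy above the minimum at the reactant end of the path at ωB97M-V/def2-TZVP//B3LYP-D3(BJ)/def2-SVP in the gas phase.

How far have the bond changes come at that saddle point? Judged by how far the bond changes have come, the transition state is central.

In how many stages do the bonds change? Along the path the bonds change in one stage.

Where on the stretch is C5-C2 midway through its change? C5-C2 is half changed at 47% of the stretch of the path in which the bonds change.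

I look at C5-C2 once more. At 51% of the stretch of the path in which the bonds change the electronic energy at B3LYP-D3(BJ)/def2-SVP in the gas phase is 30.6 kcal/mol above the minimum at the reactant end of the path, with C5-C2 at 2.16 Å (bond order 0.48).

The point at 51% of that stretch is not the path's end: its energy stands 38.6 kcal/mol above the minimum at the product end of the path. The step has a reaction energy in electronic energy between the minima at the two ends of the path at B3LYP-D3(BJ)/def2-SVP in the gas phase that comes to -8.0 kcal/mol.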